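Read as drawn, `COC=[C:1]=[O:2].C[C:8](Cl)=[C:4]=O>>CO/C=[C:1]1/[O:2][C:4](=O)[C@:8]1(C)Cl` places a methoxy group on the carbon next to C1, while a methyl group and a chlorine atom sit on C8. As drawn, from left to right, this step is a [2+2] cycloaddition of two ketenes to a 4-alkylidene beta-lactone (the diketene type). The left side holds two separate molecules. One is methoxyketene, `COC=[C:1]=[O:2]`, in which C1 is the central ketene carbon and O2 is its terminal oxygen. The other is methylchloroketene, `C[C:8](Cl)=[C:4]=O`, in which C8 is the substituted end of the ketene unit and C4 is its central carbon. The right side holds one molecule, `CO/C=[C:1]1/[O:2][C:4](=O)[C@:8]1(C)Cl`. Two bonds form between the partners. C8-C1 forms between the substituted end of methylchloroketene and the central carbon of methoxyketene. C4-O2 forms between the central carbon of methylchloroketene and the oxygen of methoxyketene. No sigma bond is drawn as broken: C8-C4 drops to a single bond, and C1-O2 drops to a single bond. The product contains a four-membered ring of three carbon atoms and one oxygen atom. O2 is now an ester oxygen, bonded to both C1 and C4. C8 is a stereocentre in the product and is drawn with one configuration, whereas neither ketene has a stereocentre. Throughout this class two molecules become one; the two reaction energies told here are taken between the separate, relaxed molecules of the two sides, as the product side's energy less the reactant side's; a single level serves throughout, B3LYP-D3(BJ)/def2-SVP in the gas phase, for geometries and harmonic frequencies too; free energies are for ideal gases at 298.15 K, each species at 1 atm. A correction of +17.2 kcal/mol leads from this step's reaction energy of -43.7 kcal/mol in electronic energy to -26.5 kcal/mol in free energy. Two molecules end as one, so free motion has turned into vibration: the entropy term alone comes to +14.3 kcal/mol; zero-point energy and thermal enthalpy make up the other +2.9 kcal/mol of the correction. Over 22,021 computed steps of every class in which two molecules become one (up to 28 non-hydrogen atoms), the corrections have their median at +18.1 kcal/mol; +16.1 kcal/mol to +19.7 kcal/mol holds four in five; for a similar step of a class not counted here: add 18.1 kcal/mol to its electronic reaction energy; margin 2.0 kcal/mol. The margin is too narrow for some kinds of joining, though, whose correction is only about 15 kcal/mol. Set apart as this class, 134 counted steps show a median correction of +17.4 kcal/mol, with +16.9 kcal/mol to +18.1 kcal/mol for four in five; this step lies inside that range. To estimate the reaction energy in free energy of a further step of this class, add 17.4 kcal/mol to its electronic reaction energy and allow 0.7 kcal/mol (how far that range reaches from its median); what the margin covers is the correction's spread, not the error of a reaction energy. On this step, by the count of molecules alone, -43.7 kcal/mol plus 18.1 kcal/mol gives -25.6 kcal/mol, 0.9 kcal/mol from the computed -26.5 kcal/mol: inside the count's margin of 2.0 kcal/mol. By the class's median, -43.7 kcal/mol plus 17.4 kcal/mol, the estimate for this step is -26.3 kcal/mol: a gap of 0.2 kcal/mol to the computed -26.5 kcal/mol, inside the class's margin of 0.7 kcal/mol; of the two the class's rule lands nearer.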